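`O=[S:1]1(=O)[CH2:4][C:3](c2ccccc2)=[C:5](c2ncco2)[CH2:6]1>>O=[S:1]=O.c1ccc([C:3](=[CH2:4])[C:5](c2ncco2)=[CH2:6])cc1`

`O=[S:1]1(=O)[CH2:4][C:3](c2ccccc2)=[C:5](C(F)(F)F)[CH2:6]1>>O=[S:1]=O.FC(F)(F)[C:5]([C:3](c1ccccc1)=[CH2:4])=[CH2:6]`

Read from left to right, both reactions drawn here are of one class: each is a cheletropic loss of sulfur dioxide from a 3-sulfolene to a diene.

One group separates the two starting materials: the oxazol-2-yl member carries an oxazol-2-yl ring on C5, and the trifluoromethyl member carries a trifluoromethyl group on that same carbon. The rest of the two drawings is identical. Each starting material is a five-membered ring made of S1, C4, C3, C5 and C6, a cyclic sulfone with two oxygens on the sulfur. C4 and C6 are methylene carbons, each bonded to S1. C3 and C5 are joined by the ring double bond, and C3 carries a phenyl group in both members.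

In both reactions the C4-S1 and C6-S1 bonds break, and the drawing shows no new bond between atoms that were apart. The C3-C5 bond drops to a single bond. The C4-C3 bond rises to a double bond, and so does the C5-C6 bond.

The changed group sits on C5. That carbon keeps its three neighbours and has no bond to sulfur, but it stands next to C6, one of the two carbons whose bond to S1 breaks.

The products are sulfur dioxide and an open-chain diene. C4 and C6 are its methylene ends, and the inner carbons C3 and C5 hold the phenyl group and the changed group.

Electronic energy and the gas phase apply to every barrier here; gaps of 1.0 kcal/mol or less are left uncalled; the two barriers have the same kind of zero: the reactant at its lowest located minimum; one set of geometries, from B3LYP-D3(BJ)/def2-SVP, serves both levels.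

At M06-2X/def2-TZVP, the oxazol-2-yl member has a barrier of 34.7 kcal/mol and the trifluoromethyl member one of 32.7 kcal/mol; between the two lies a gap of 2.0 kcal/mol, the trifluoromethyl member being the lower.

At ωB97M-V/def2-TZVP one finds a barrier of 36.4 kcal/mol for the oxazol-2-yl member and of 34.6 kcal/mol for the trifluoromethyl member; the gap is 1.8 kcal/mol, and the lower barrier is the trifluoromethyl member's.

With the change of level the oxazol-2-yl member's barrier moves by +1.7 kcal/mol and the trifluoromethyl member's by +1.9 kcal/mol; the gap, the trifluoromethyl member's barrier less the oxazol-2-yl member's, goes from -2.0 kcal/mol to -1.8 kcal/mol: a move of 0.2 kcal/mol.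

Taking the counted pairs of the class together, 397 pairs of 293 reactions, a single barrier moves by a median of 2.1 kcal/mol, the gap of a pair by a median of 0.2 kcal/mol, signs left aside; eight of ten gaps stay within 0.4 kcal/mol; where the gap is called at M06-2X/def2-TZVP, in 240 pairs, the order holds at ωB97M-V/def2-TZVP in 227, turns in none and is too close to call in 13; this pair is one of those counted.

When a further pair of the class is taken up, the gap at ωB97M-V/def2-TZVP is estimated as the gap at M06-2X/def2-TZVP, plus or minus 0.4 kcal/mol in eight cases of ten; a barrier by itself moves by 2.1 kcal/mol in the median, at least twice as far as a gap (0.2 kcal/mol); what is counted is what the change of level does to a pair's gap, not the error of either level.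

This pair's gap moves by 0.2 kcal/mol, within the allowance of 0.4 kcal/mol; the trifluoromethyl member has the lower barrier at M06-2X/def2-TZVP and at ωB97M-V/def2-TZVP alike: the order holds.

How often such an estimate holds was counted on some computed cases of the class; for further cases it may hold less often.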